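A: Look first at the groups around the reacting atoms in `C[N:7]([C:4](N)=O)/[CH:5]=[N:1]/O>>C/[N:7]=[CH:5]/[N:1](O)[C:4](N)=O`. On the left, N7 carries a methyl group, C5 and the carbonyl carbon C4, and C4 also bears an amino group. C5 carries one hydrogen, and N1 carries a hydroxyl group.

B: And on the right?

A: N7 keeps its methyl group and C5 keeps its hydrogen. N1 keeps its hydroxyl group and now carries C4 as well. So C4-N1 forms and N7-C4 breaks, while N7-C5 rises to a double bond and C5-N1 drops to a single bond.

B: Then C4, with its carbonyl oxygen and amino group, passes from one nitrogen to the other. What is the shape of the saddle point?

A: At the saddle point, the reacting atoms form a ring of four atoms. That structure and the minima on both sides were optimised at B3LYP-D3(BJ)/def2-SVP. Every other level here is a single point on those geometries.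

B: How high is the saddle point, and how far does the number differ from level to level?

A: One convention comes first: barriers are counted from the minimum at the reactant end of the path; unless something else is named they are given in electronic energy, in the gas phase, at B3LYP-D3(BJ)/def2-SVP. For this step, the geometry's own level gives a 53.8 kcal/mol barrier in electronic energy above the minimum at the reactant end of the path at B3LYP-D3(BJ)/def2-SVP in the gas phase.

B: And the single points?

A: The first gives a 53.5 kcal/mol barrier in electronic energy above the minimum at the reactant end of the path at B3LYP/def2-SVP//B3LYP-D3(BJ)/def2-SVP in the gas phase. The second gives a 54.0 kcal/mol barrier in electronic energy above the minimum at the reactant end of the path at M06-2X/def2-TZVP//B3LYP-D3(BJ)/def2-SVP in the gas phase. The third gives a 52.3 kcal/mol barrier in electronic energy above the minimum at the reactant end of the path at ωB97M-V/def2-TZVP//B3LYP-D3(BJ)/def2-SVP in the gas phase.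

B: What about the two ends of the path, in the same order?

A: The geometry's own level has a reaction energy of 16.0 kcal/mol in electronic energy between the minima at the two ends of the path at B3LYP-D3(BJ)/def2-SVP in the gas phase. The first single point has a reaction energy of 15.1 kcal/mol in electronic energy between the minima at the two ends of the path at B3LYP/def2-SVP//B3LYP-D3(BJ)/def2-SVP in the gas phase. The second has a reaction energy of 14.9 kcal/mol in electronic energy between the minima at the two ends of the path at M06-2X/def2-TZVP//B3LYP-D3(BJ)/def2-SVP in the gas phase. The third has a reaction energy of 15.0 kcal/mol in electronic energy between the minima at the two ends of the path at ωB97M-V/def2-TZVP//B3LYP-D3(BJ)/def2-SVP in the gas phase.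

B: Now back to the barrier. What does each single point do to it, taken one at a time?

A: Set against B3LYP-D3(BJ)/def2-SVP, B3LYP/def2-SVP//B3LYP-D3(BJ)/def2-SVP moves the barrier, counted from the minimum at the reactant end of the path, by 0.3 kcal/mol, which counts as about the same, both in electronic energy in the gas phase. Next, set against B3LYP-D3(BJ)/def2-SVP, M06-2X/def2-TZVP//B3LYP-D3(BJ)/def2-SVP moves the barrier, counted from the minimum at the reactant end of the path, by 0.2 kcal/mol, which counts as about the same, both in electronic energy in the gas phase. Finally, set against B3LYP-D3(BJ)/def2-SVP, ωB97M-V/def2-TZVP//B3LYP-D3(BJ)/def2-SVP lowers the barrier, counted from the minimum at the reactant end of the path, by 1.6 kcal/mol, both in electronic energy in the gas phase.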